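The bonds to make and break can be read straight from `FC(F)[CH2:3][OH:4].N#Cc1ccc(C[CH:1]=[O:5])cc1>>FC(F)[CH:3]=[O:4].N#Cc1ccc(C[CH2:1][OH:5])cc1`: H3-C1 and H4-O5 form, H3-C3 and O4-H4 break. The step drawn here, read from left to right, is an uncatalysed transfer of two hydrogens from an alcohol to a carbonyl group. On the left, C3 carries O4, H3 and the difluoromethyl group, and C1 is the aldehyde carbon of the side chain on the benzene ring, with the cyano group at the para position. On the right, C3-O4 rises to a double bond and C1-O5 drops to a single bond. H3 ends on C1 and H4 ends on O5, and the benzene ring and the cyano group stay as drawn.

The saddle point and the minima on both sides were optimised at B3LYP-D3(BJ)/def2-SVP, and every other level named below is a single point on those same structures. A barrier in a paper is always a barrier at some level. What does each change of level do to the number for this saddle point, and in which direction? And how high is the barrier at each level? The level is B3LYP-D3(BJ)/def2-SVP in the gas phase, the energies are given in electronic energy and a barrier is counted from the separated molecules, unless something else is named.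

Start with the dispersion term: at B3LYP-D3(BJ)/def2-SVP, in electronic energy, the D3(BJ) dispersion term lowers the barrier, counted from the separated molecules, by 6.1 kcal/mol. Next comes a change of basis set alone: with B3LYP-D3(BJ)/def2-SVP as the reference, B3LYP-D3(BJ)/def2-TZVP//B3LYP-D3(BJ)/def2-SVP gives a barrier, counted from the separated molecules, that is 5.6 kcal/mol higher, in electronic energy in the gas phase. The next level changes both functional and basis set: with B3LYP-D3(BJ)/def2-SVP as the reference, M06-2X/6-31G(d)//B3LYP-D3(BJ)/def2-SVP gives a barrier, counted from the separated molecules, that is 7.2 kcal/mol higher, in electronic energy in the gas phase. The remaining level changes both again: with B3LYP-D3(BJ)/def2-SVP as the reference, M06-2X/def2-TZVP//B3LYP-D3(BJ)/def2-SVP gives a barrier, counted from the separated molecules, that is 8.8 kcal/mol higher, in electronic energy in the gas phase.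

Now the barriers themselves, in the same order. One set of structures, the saddle point and the minima on both sides as optimised at B3LYP-D3(BJ)/def2-SVP, gives a barrier in electronic energy above the separated molecules in the gas phase of 22.1 kcal/mol at B3LYP-D3(BJ)/def2-SVP, 28.2 kcal/mol at B3LYP/def2-SVP, 27.7 kcal/mol at B3LYP-D3(BJ)/def2-TZVP, 29.3 kcal/mol at M06-2X/6-31G(d) and 30.9 kcal/mol at M06-2X/def2-TZVP.

One question remains: what lies between the two sides of the drawing? The step carries a reaction energy of 6.5 kcal/mol between the separate, relaxed molecules of the two sides, in electronic energy at B3LYP-D3(BJ)/def2-SVP in the gas phase. Beside it stands a reaction energy of 7.0 kcal/mol between the separate, relaxed molecules of the two sides, in electronic energy at B3LYP/def2-SVP//B3LYP-D3(BJ)/def2-SVP in the gas phase. With the change of basis set comes a reaction energy of 6.2 kcal/mol between the separate, relaxed molecules of the two sides, in electronic energy at B3LYP-D3(BJ)/def2-TZVP//B3LYP-D3(BJ)/def2-SVP in the gas phase. Next stands a reaction energy of 6.5 kcal/mol between the separate, relaxed molecules of the two sides, in electronic energy at M06-2X/6-31G(d)//B3LYP-D3(BJ)/def2-SVP in the gas phase. The remaining level gives a reaction energy of 6.5 kcal/mol between the separate, relaxed molecules of the two sides, in electronic energy at M06-2X/def2-TZVP//B3LYP-D3(BJ)/def2-SVP in the gas phase.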